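The question is how high the barrier of `Fc1ccccc1[C:6]#[N+:8][S-:7].C[CH:9]=[CH2:1]>>C[C@H:9]1[C:6](c2ccccc2F)=[N:8][S:7][CH2:1]1` stands, how long the forming bonds are at the transition state and what that transition state looks like.

The forecaster could see the structures, the bonds that change, the level, the medium and what was asked. It could see no number of the calculation. As drawn, from left to right, this step is a 1,3-dipolar cycloaddition of a nitrile sulfide to an alkene. Partner A is `Fc1ccccc1[C:6]#[N+:8][S-:7]`, which bears C6, S7 and N8, and partner B is `[CH2:1]=[CH:9]C`, which bears C1 and C9.

Now the drawing itself. In partner A, C6 carries the ortho-fluorophenyl group and is joined to N8, and N8 is joined to S7. As drawn, N8 bears the formal positive charge and S7 the formal negative charge. In partner B, C9 carries the methyl group and C1 is the methylene end of the double bond. Two bonds form, C6-C9 and S7-C1. In the same step C9-C1 drops to a single bond. C6-N8 is a triple bond in partner A and a double bond in the drawn product. That product is `C[C@@H:9]1[CH2:1][S:7][N:8]=[C:6]1c1ccccc1F`. Going round its ring, C9 is bonded to C6, C6 to N8, N8 to S7, S7 to C1 and C1 back to C9.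

Three things were open to the forecast: the barrier, the lengths of the forming bonds and the look of the transition state. The forecaster reasoned that the dipole of partner A is fragile and high in energy, so it should react even with an unactivated alkene. It expected the ring closure to be strongly downhill. A strongly downhill concerted step should have an early transition state with both new bonds still long. The forecaster argued that carbon-sulfur bonds are intrinsically longer and that sulfur is large and polarizable, so S7-C1 should be the considerably longer of the two forming distances at the transition state.

The frontier orbitals of the separate molecules are the place to start. Partner A has the HOMO of partner A at -5.8 eV at B3LYP-D3(BJ)/def2-SVP and the LUMO of partner A at -2.1 eV at B3LYP-D3(BJ)/def2-SVP. Partner B has the HOMO of partner B at -7.0 eV at B3LYP-D3(BJ)/def2-SVP and the LUMO of partner B at 0.4 eV at B3LYP-D3(BJ)/def2-SVP. The gap from the HOMO of partner B to the LUMO of partner A at B3LYP-D3(BJ)/def2-SVP, 4.9 eV, is smaller than the gap from the HOMO of partner A to the LUMO of partner B at B3LYP-D3(BJ)/def2-SVP, 6.3 eV.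

Next comes the energy. Unless something else is named, an energy here is an electronic energy at ωB97M-V/def2-TZVP on geometries from B3LYP-D3(BJ)/def2-SVP in the gas phase, and a barrier is counted from the separated molecules. The cost of reaching the saddle point splits into distortion of each partner and interaction between them. The 16.0 kcal/mol of electronic energy to distort partner A, the 6.0 kcal/mol of electronic energy to distort partner B and the electronic interaction energy of -15.4 kcal/mol between them add up to the barrier of 6.6 kcal/mol in electronic energy above the separated molecules at B3LYP-D3(BJ)/def2-SVP in the gas phase. The height of the barrier can be put to several functionals. Keeping the structures of the saddle point and of the minima on both sides as B3LYP-D3(BJ)/def2-SVP gave them, the barrier in electronic energy above the separated molecules in the gas phase is 6.6 kcal/mol at B3LYP-D3(BJ)/def2-SVP, 10.7 kcal/mol at M06-2X/6-311+G(d,p), 10.0 kcal/mol at M06-2X/6-31G(d), 7.4 kcal/mol at PBE0-D3(BJ)/def2-TZVP and 10.5 kcal/mol at ωB97M-V/def2-TZVP. The blind forecast of 11.0 kcal/mol for the barrier in electronic energy above the separated molecules at ωB97M-V/def2-TZVP//B3LYP-D3(BJ)/def2-SVP in the gas phase was 0.5 kcal/mol too high, which counts as a hit.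

Now the geometry of the saddle point, one forming bond at a time. The optimised structure has a C6-C9 distance of 2.27 Å at the transition state. The forecast of 2.25 Å for C6-C9 was 0.02 Å too short, which counts as a hit. The sulfur end of the new ring shows an S7-C1 distance of 2.69 Å. The forecast of 2.55 Å for S7-C1 was 0.14 Å too short, which counts as a hit. The path ends with a C6-C9 distance of 1.54 Å at the product end of the path and an S7-C1 distance of 1.85 Å.

The remaining question is the look of the transition state. The bond orders are of Wiberg's kind, in the IAO basis and the charges are IAO charges, at B3LYP-D3(BJ)/def2-SVP. The bond order of C6-C9 at the transition state, 0.29, and that of S7-C1, 0.28, are about the same. The two bonds that change in order stand at a C6-N8 bond order of 2.10 at the transition state and a C9-C1 bond order of 1.64. C6-C9 stands at 30% of its change in bond order, and S7-C1 stands at 28% of its change in bond order. The structure has a synchronicity of 0.98 at the transition state. On average the two forming bonds stand at 29% of their change in bond order at the transition state. The blind forecast that the transition state would be early holds: the transition state is early.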